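`Brc1ccc([C:11](=[CH2:6])/[CH:3]=[CH:9]\[CH:7]=[CH:1]/[CH3:8])cc1`

Notes to self on an all-carbon chain. What sits at the reacting atoms, read off the drawing: C8 is a terminal methyl carbon on C1, C6 is a methylene end on C11, and C11 also carries a benzene ring with bromine para to the chain, all in `Brc1ccc([C:11](=[CH2:6])/[CH:3]=[CH:9]\[CH:7]=[CH:1]/[CH3:8])cc1>>Brc1ccc(/[C:11]([CH3:6])=[CH:3]/[CH:9]=[CH:7]\[CH:1]=[CH2:8])cc1`.

The step drawn here, read from left to right, is a [1,7]-sigmatropic hydrogen shift.

The reactant, `[CH2:6]=[C:11](/[CH:3]=[CH:9]\[CH:7]=[CH:1]/[CH3:8])c1ccc(Br)cc1`, is an open-chain triene with that aryl ring on it. Its three double bonds are C11-C6, C3-C9 and C7-C1, and seven carbons run in one line from C6 through C11, C3, C9, C7 and C1 to C8. As drawn, C3-C9 has C11 and C7 on the same side, and C7-C1 has C9 and C8 on the same side. C3, C9, C7 and C1 each bear one hydrogen and a chain neighbour on either side. The molecule is neutral, and the chain holds no atom but carbon and hydrogen. The aryl ring and its bromine appear in none of the bond changes.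

H8 is one of the three hydrogens on C8, and it ends up on C6, at the far end of the chain. The H8-C8 bond breaks and the H8-C6 bond forms. Along the chain, C8-C1, C7-C9 and C3-C11 each rise to a double bond, while C1-C7, C9-C3 and C11-C6 each drop to a single bond.

New in the product, `[CH2:8]=[CH:1]/[CH:7]=[CH:9]\[CH:3]=[C:11](/[CH3:6])c1ccc(Br)cc1`: C6 is now a methyl carbon on C11, which keeps the aryl ring, and C8 is now a methylene end on C1. C7-C9 is drawn cis, and on C3-C11 the methyl carbon C6 stands on the same side as C9.

Geometries from B3LYP-D3(BJ)/def2-SVP; on them electronic energies in the gas phase, barriers from the reactant at its lowest located minimum. 18.8 kcal/mol at B3LYP-D3(BJ)/def2-SVP, 25.5 kcal/mol at ωB97M-V/def2-TZVP: this step's barrier moves by +6.7 kcal/mol between the two. Among the 151 steps of its class computed alike the median move is +6.5 kcal/mol; between +5.7 kcal/mol and +7.3 kcal/mol lie eight of ten: this step lies inside that span. The barrier at B3LYP-D3(BJ)/def2-SVP with the class's median added came within 0.8 kcal/mol of the barrier at ωB97M-V/def2-TZVP in eight of ten or more of these steps: allow for as much on a next step of the class. Held against this step: the sum, 25.3 kcal/mol, lies 0.2 kcal/mol from the barrier at ωB97M-V/def2-TZVP, 25.5 kcal/mol: inside the allowance.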